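`Clc1ccc([C:5]2=[CH:7][CH2:8][S:9][CH:4]=[CH:2]2)cc1`

Which of the bonds S9-C8, S9-C4, C8-C7, C5-C2, C7-C5 and C2-C4 have to be made and which broken in `Clc1ccc([C:5]2=[CH:7][CH2:8][S:9][CH:4]=[CH:2]2)cc1>>Clc1ccc(/[C:5]([CH:7]=[CH2:8])=[CH:2]/[CH:4]=[S:9])cc1`? As drawn, from left to right, this step is a six-electron ring opening of a 2H-thiopyran, in which the bond from sulfur to the saturated ring carbon breaks, to an open-chain thiocarbonyl compound with a cis middle double bond.

Start on the left of the arrow. You see a six-membered ring of C5, C7, C8, S9, C4 and C2, with sulfur as its one heteroatom. C7-C5 and C2-C4 are its two double bonds. C8 is the ring's methylene carbon, bonded to S9 and C7. C5 bears a para-chlorophenyl group, while C7, C2 and C4 each carry one hydrogen. What is gone on the right? S9-C8 breaks, and that one cut opens the ring. What is new? No pair of atoms that stood apart on the left is bonded on the right. The right side is an open chain running S9, C4, C2, C5, C7, C8, with sulfur at one end, a methylene end at the other, and the chlorophenyl group on C5. How do the drawn bonds read there? S9-C4 rises to a double bond, which makes the thiocarbonyl end. C8-C7 rises to a double bond, and so does C5-C2. C7-C5 drops to a single bond, and C2-C4 drops to a single bond.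

The comparison is of electronic energies in the gas phase; the two levels differ in how the energy is computed, not in the structures: the geometries are those of B3LYP-D3(BJ)/def2-SVP; reaction energies are differences between the reactant and the product, each at its lowest located minimum. This step's reaction energy reads 14.4 kcal/mol at B3LYP-D3(BJ)/def2-SVP and 19.7 kcal/mol at ωB97M-V/def2-TZVP: the reaction energy shifts by +5.3 kcal/mol. Within the class, over 290 counted steps, the same change of level shifts the reaction energy by +5.6 kcal/mol in the median, by +3.8 kcal/mol to +7.0 kcal/mol in eight of ten; this step, one of those counted, lies inside that span. As to a further step of the class, add 5.6 kcal/mol to the value at B3LYP-D3(BJ)/def2-SVP, and the result estimates that step's reaction energy at ωB97M-V/def2-TZVP, allowing 1.8 kcal/mol, as far as that span reaches from the median; the margin is on the shift between the two levels alone, not on how accurate either level is. On this step: 14.4 kcal/mol plus 5.6 kcal/mol gives 20.0 kcal/mol; the value computed at ωB97M-V/def2-TZVP is 19.7 kcal/mol, a gap of 0.3 kcal/mol, inside the margin.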